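`C/[C:3](=[CH:6]/[C:7](C(F)(F)F)=[O:9])[O:5][C:8](=O)c1ccccc1F`

Student: When the ring on the acyl carbon C8 is changed from 2-fluorophenyl to 4-pyridyl, what happens to the barrier of this acyl shift and to its transition state?

Tutor: Let us begin with the structures. The 2-fluorophenyl member is `C/[C:3](=[CH:6]/[C:7](C(F)(F)F)=[O:9])[O:5][C:8](=O)c1ccccc1F` and the 4-pyridyl member is `C/[C:3](=[CH:6]/[C:7](C(F)(F)F)=[O:9])[O:5][C:8](=O)c1ccncc1`. In each molecule, the ester carbon C8 is bonded to O5, and O5 is bonded to C3. C3 has a double bond to C6, C6 is joined to C7, and C7 carries the trifluoromethyl group and the carbonyl oxygen O9.

In the step, the acyl group moves from O5 to O9, so O9-C8 forms and O5-C8 breaks. Along the chain, C7-C6 rises to a double bond and C3-O5 rises to a double bond, while O9-C7 drops to a single bond and C6-C3 drops to a single bond.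

Now look at what differs. One ring has a fluorine ortho to the carbon attached to C8; the other has a ring nitrogen para to that carbon. Either ring sits directly on C8, the atom that gains one bond and loses another. Everything else in the two molecules is identical.

That leaves several open questions. Does the barrier move? Do the two bonds at C8 change at the transition state? Does the step end in a different place?

Take the energies now. For all of them, the level is ωB97M-V/def2-TZVP//B3LYP-D3(BJ)/def2-SVP in the gas phase and the energies are given in electronic energy, unless something else is named; a barrier is counted from the reactant at its lowest located minimum. For this pair, from the 2-fluorophenyl member to the 4-pyridyl member the barrier in electronic energy above the reactant at its lowest located minimum at ωB97M-V/def2-TZVP//B3LYP-D3(BJ)/def2-SVP in the gas phase goes up by 1.2 kcal/mol, from 16.2 kcal/mol to 17.4 kcal/mol.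

Next comes the transition state, where bond orders also enter. Here, the bond orders are of Wiberg's kind, in the IAO basis, at B3LYP-D3(BJ)/def2-SVP. How long are the two bonds at C8, the one forming and the one breaking? O9-C8 at the transition state of the 2-fluorophenyl member, 1.76 Å, and O5-C8, 1.77 Å, are about the same. Beside that, O9-C8 at the transition state of the 4-pyridyl member, 1.77 Å, and O5-C8, 1.77 Å, are about the same.

Where along the step does this structure lie? The transition state is central in both members.

How do the two compare in bond progress and evenness? The two members are about the same in the O9-C8 distance, the O5-C8 distance, the mean share of their change in bond order that the two forming and breaking bonds have made and the synchronicity, all at the transition state.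

Where does the step end? The reaction energy in electronic energy between the separate, relaxed molecules of the two sides at ωB97M-V/def2-TZVP//B3LYP-D3(BJ)/def2-SVP in the gas phase for the 2-fluorophenyl member, 0.3 kcal/mol, and that for the 4-pyridyl member, 0.0 kcal/mol, are about the same.

And what do the energies from the geometry calculation itself show for the two barriers? The barrier in electronic energy above the reactant at its lowest located minimum at B3LYP-D3(BJ)/def2-SVP in the gas phase for the 2-fluorophenyl member, 13.8 kcal/mol, is lower than that for the 4-pyridyl member, 15.5 kcal/mol.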